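A: The forecaster could see the two drawn structures, the list of bonds that change, and what was asked. It saw no number of the calculation. The reactant is `C[C@H:8](/[C:3](N)=[NH+:5]\[CH2-:6])[C@H:1](C)N` and the product is `C/[CH:8]=[C:3](\N)[NH:5][CH2:6][CH:1](C)N`.

B: What do the drawings alone say?

A: C1 carries a methyl group and an amino group. In the reactant it is bonded to C8. In the product it is bonded to C6. C1-C6 forms and C1-C8 breaks. The reactant is drawn with a negative formal charge on C6 and a positive one on N5, and the product is drawn without formal charges. The reacting atoms C1, C8, C3, N5 and C6 make a ring of five atoms at the transition state.

B: How did the forecaster reason toward a barrier?

A: The forecaster pictured an internal displacement at C1, with C6 as the attacking carbon and C8 as the leaving carbon. It reasoned that the loss of the charge separation should make the step strongly downhill. The forecaster thought that displacement at a saturated carbon with a carbon leaving group would be demanding. It reasoned that the two amino groups should ease the shift somewhat. The forecaster weighed these reasons and guessed its barrier from them.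

B: And the geometry?

A: The forecaster expected the two partial bonds at C1 to be comparably stretched, and it expected the breaking bond to be slightly the shorter one. The forecaster judged the transition state to be central.

B: Then the saddle point itself. What are the distances?

A: The calculation gives lengths of 2.61 Å for C1-C6 and 2.40 Å for C1-C8 at the transition state.

B: How far has each bond changed there?

A: A word on definitions: charges are IAO charges and bond orders are Wiberg bond orders in the IAO basis, at B3LYP-D3(BJ)/def2-SVP on the data set's geometries. The calculation gives a C1-C6 bond order of 0.36 at the transition state and a C1-C8 bond order of 0.35. On the share of each: C1-C6 stands at 36% of its change in bond order, and C1-C8 stands at 64% of its change in bond order. On the mean: on average the two forming and breaking bonds stand at 50% of their change in bond order.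

B: What of the chain between C8 and C6?

A: The calculation gives a C3-C8 bond order of 1.43 and a C6-N5 bond order of 1.25.

B: Now the energies. By what convention?

A: Here energies are given in electronic energy at B3LYP-D3/TZVP in the gas phase, unless something else is named, and a barrier is counted from the reactant as the data set optimised it on its own. Bond orders and charges are ours, at B3LYP-D3(BJ)/def2-SVP on the geometries of the RGD1 data set; the energies are that set's own, at B3LYP-D3/TZVP; the set assigned the saddle point to this reaction with a trained classifier, and it reports no path followed from it at a DFT level. The calculation gives a barrier of 41.5 kcal/mol in electronic energy at B3LYP-D3/TZVP in the gas phase (above the reactant as the data set optimised it on its own).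

B: And the two sides against each other?

A: The calculation gives a reaction energy in electronic energy at B3LYP-D3/TZVP in the gas phase (between the molecules of the two sides, each as the data set optimised it on its own) that comes to -32.4 kcal/mol. For the way back it gives a reverse barrier of 73.9 kcal/mol in electronic energy at B3LYP-D3/TZVP in the gas phase (above the product as the data set optimised it on its own).

B: Item by item, then. The barrier?

A: On the barrier: the blind forecast of 33.0 kcal/mol for the barrier in electronic energy at B3LYP-D3/TZVP in the gas phase (above the reactant as the data set optimised it on its own) was 8.5 kcal/mol too low.

B: The forming bond?

A: On C1-C6: the blind forecast of 2.25 Å for C1-C6 at the transition state was 0.36 Å too short.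

B: The breaking bond?

A: On C1-C8: the forecast of 2.15 Å for C1-C8 was 0.25 Å too short.

B: And the position of the saddle point?

A: On that: the blind forecast that the transition state would be central holds: the transition state is central.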